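Look at the groups on the reacting atoms: in `CCC(C)=[C:7]=[O:5].O=[C:9]=[CH:6]C(F)(F)F>>CC/C(C)=[C:7]1/[O:5][C:9](=O)[C@H:6]1C(F)(F)F` the carbon next to C7 carries an ethyl and a methyl group, while C6 carries a trifluoromethyl group and a hydrogen. C7 holds O5, and C9 is bonded to C6 and to its own oxygen. What changes at these atoms? The new bonds are C6-C7 and C9-O5; C6-C9 drops to a single bond, and C7-O5 drops to a single bond. The product as drawn holds a four-membered ring. The step drawn here, read from left to right, is a [2+2] cycloaddition of two ketenes to a 4-alkylidene beta-lactone (the diketene type).

How high is the barrier of this step, and which of its several numbers do you quote? Does the kind of energy move it? Does the starting point of the count?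

Energies are given in electronic energy at ωB97M-V/def2-TZVP//B3LYP-D3(BJ)/def2-SVP in the gas phase, unless something else is named, and a barrier is counted from the separated molecules. Begin there: the calculation finds a 30.0 kcal/mol barrier in electronic energy above the separated molecules at ωB97M-V/def2-TZVP//B3LYP-D3(BJ)/def2-SVP in the gas phase.

What does zero-point energy do? Going from electronic energy to electronic energy with zero-point energy at B3LYP-D3(BJ)/def2-SVP in the gas phase moves the barrier, counted from the separated molecules, by 0.9 kcal/mol, which counts as about the same. The saddle point comes out at a 30.9 kcal/mol barrier in electronic energy with zero-point energy above the separated molecules at ωB97M-V/def2-TZVP//B3LYP-D3(BJ)/def2-SVP in the gas phase. And enthalpy? Going from electronic energy to enthalpy at B3LYP-D3(BJ)/def2-SVP in the gas phase moves the barrier, counted from the separated molecules, by 0.3 kcal/mol, which counts as about the same, leaving a 30.3 kcal/mol barrier in enthalpy above the separated molecules at ωB97M-V/def2-TZVP//B3LYP-D3(BJ)/def2-SVP in the gas phase.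

Free energy is the next kind. Going from electronic energy to free energy (harmonic, 1 atm) at B3LYP-D3(BJ)/def2-SVP in the gas phase raises the barrier, counted from the separated molecules, by 13.9 kcal/mol. The step now faces a 43.9 kcal/mol barrier in free energy (harmonic, 1 atm) above the separated molecules at ωB97M-V/def2-TZVP//B3LYP-D3(BJ)/def2-SVP in the gas phase. What about the low modes? With the treatment after Grimme you meet a 44.8 kcal/mol barrier in free energy (low modes after Grimme, 1 atm) above the separated molecules at ωB97M-V/def2-TZVP//B3LYP-D3(BJ)/def2-SVP in the gas phase.

The standard state of a free energy for dissolved molecules is the reference concentration, unit molarity, that every species is taken to have. Under that convention the harmonic treatment gives a 42.0 kcal/mol barrier in free energy (harmonic, 1 M) above the separated molecules at ωB97M-V/def2-TZVP//B3LYP-D3(BJ)/def2-SVP in the gas phase. With the low modes after Grimme you have a 42.9 kcal/mol barrier in free energy (low modes after Grimme, 1 M) above the separated molecules at ωB97M-V/def2-TZVP//B3LYP-D3(BJ)/def2-SVP in the gas phase.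

Where does the count start? Two partners offer two zeros. Count from the complex that they form, and the calculation gives a 33.3 kcal/mol barrier in electronic energy above the complex of the two partners at ωB97M-V/def2-TZVP//B3LYP-D3(BJ)/def2-SVP in the gas phase. The same zero yields a 36.7 kcal/mol barrier in free energy (harmonic, 1 atm) above the complex of the two partners at ωB97M-V/def2-TZVP//B3LYP-D3(BJ)/def2-SVP in the gas phase. How far apart do the two zeros lie? Counted from the complex of the two partners the barrier in electronic energy at B3LYP-D3(BJ)/def2-SVP in the gas phase is 5.5 kcal/mol higher than counted from the separated molecules. The depth of the complex is no sharp number here: in a double-zeta basis close partners borrow each other's basis functions, and that lowers both the complex and the transition state by a few kcal/mol against the separated molecules.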